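What could be known before any calculation? The forecaster had the two drawn structures, the bonds that change, and the method to be used. It had no energy, no distance and no picture of the saddle point. The reactant is `C=[C:3]1[CH2:8]O[C:5](O)=[C:4]1C`, a five-membered ring with one oxygen atom, an exocyclic methylene group on C3, a methyl group on C4 and a hydroxyl group on C5. The product is `C=[C:3]=[C:4](C)[C@:5]1(O)[CH2:8]O1`, where C5, C8 and the oxygen atom make a three-membered ring and C3 stands in the middle of two cumulated double bonds. In labels the step is `C=[C:3]1[C:4](C)=[C:5](O)O[CH2:8]1>>C=[C:3]=[C:4](C)[C@@:5]1(O)O[CH2:8]1`. C8-C3 breaks and C8-C5 forms. The methylene carbon C8 keeps its oxygen neighbour while it changes its carbon partner.

How did the reasoning go from there? The forecaster pictured an alkyl group moving across the three-carbon array from C3 over C4 to C5. It reasoned that such a shift would be geometrically awkward, and it thought that the ring would force a tight arrangement. A barrier above that of a simple open-chain rearrangement was therefore expected. The forecaster judged the reactant to be the better-off side, and it judged the product to be the costlier one with its small ring and its cumulated double bonds. A costly product should go with a saddle point resembling that product, the forecaster argued. The new bond to C5 should then already be fairly short, while the old bond to C3 was expected to be stretched beyond its partner. The forecaster thought the methyl and hydroxyl groups would give too little help to ease the shift.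

What has to be known first is where C8 stands at the saddle point. There the reacting atoms form a ring of four atoms, and the optimised structure has C8-C5 measuring 1.90 Å at the transition state. On this distance, the forecast of 1.95 Å for C8-C5 came out 0.05 Å too long, which counts as a hit. For scale, the finished bond shows C8-C5 measuring 1.47 Å at the product end of the path. The other distance to ask about belongs to the bond that is given up, which starts with C8-C3 measuring 1.52 Å at the reactant end of the path. At the top the calculation finds C8-C3 measuring 2.36 Å at the transition state. The forecast of 2.15 Å for C8-C3 came out 0.21 Å too short.

Is this stationary point really the saddle of the shift? It has a single imaginary frequency of 633i cm-1, and C8-C5 makes up 54% of the stretching of the two forming and breaking bonds in the imaginary mode. Along the whole course, the path has a single stage.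

How high is the climb? A convention is needed before the number: what follows is electronic energy at B3LYP-D3(BJ)/def2-SVP in the gas phase wherever nothing else is named, with each barrier counted from the minimum at the reactant end of the path. The computed path has a barrier of 91.3 kcal/mol in electronic energy above the minimum at the reactant end of the path at B3LYP-D3(BJ)/def2-SVP in the gas phase. Here the blind forecast of 49.0 kcal/mol for the barrier in electronic energy above the minimum at the reactant end of the path at B3LYP-D3(BJ)/def2-SVP in the gas phase came out 42.3 kcal/mol too low. The far end of the path lies at a 45.6 kcal/mol reaction energy in electronic energy between the minima at the two ends of the path at B3LYP-D3(BJ)/def2-SVP in the gas phase.

Lengths alone do not tell how much bonding has changed hands, and a second convention is needed for that: the bond orders are of Wiberg's kind, in the IAO basis and the charges are IAO charges. By this count, C8-C5 stands at 48% of its change in bond order at the transition state, and C8-C3 stands at 71% of its change in bond order. The average is what locates the saddle point along the way: the two forming and breaking bonds have made 60% of their change in bond order on average. As to the look of the transition state, the blind forecast that the transition state would be late does not hold: this is a central transition state.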